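A: Here is the step as drawn: `C[Si](C)(C)C[C:3](=[O:1])/[CH:9]=[CH:6]\[O:8][SiH3:4]>>C[Si](C)(C)C/[C:3]([O:1][SiH3:4])=[CH:9]/[CH:6]=[O:8]`. On the left, the silyl group Si4 is bonded to O8, and O8 is bonded to C6. C6 is double-bonded to C9, C9 is joined to C3, and C3 bears the carbonyl oxygen O1 and the trimethylsilylmethyl group.

B: Which bonds have to change?

A: O1-Si4 forms and O8-Si4 breaks. C3-C9 rises to a double bond, and C6-O8 rises to a double bond. O1-C3 drops to a single bond, and C9-C6 drops to a single bond. The trimethylsilylmethyl group stays on C3 on both sides.

A: As drawn, from left to right, this step is a 1,5-shift of a silyl group between the two oxygens of a silyl enol ether of a 1,3-dicarbonyl compound.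

B: How high is the barrier of this step? Does that number move with the kind of energy, or with the level of theory? And where does the path end?

A: Barriers are counted from the reactant at its lowest located minimum; unless something else is named they are given in electronic energy, in the gas phase, at ωB97M-V/def2-TZVP//B3LYP-D3(BJ)/def2-SVP. The step has a 4.0 kcal/mol barrier in electronic energy above the reactant at its lowest located minimum at ωB97M-V/def2-TZVP//B3LYP-D3(BJ)/def2-SVP in the gas phase.

B: And with zero-point energy?

A: Zero-point energy is the vibrational energy that a molecule keeps even in its lowest state. With that term, the calculation arrives at a 4.0 kcal/mol barrier in electronic energy with zero-point energy above the reactant at its lowest located minimum at ωB97M-V/def2-TZVP//B3LYP-D3(BJ)/def2-SVP in the gas phase.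

B: Enthalpy next?

A: For enthalpy, the saddle point stands at a 3.4 kcal/mol barrier in enthalpy above the reactant at its lowest located minimum at ωB97M-V/def2-TZVP//B3LYP-D3(BJ)/def2-SVP in the gas phase.

B: Then free energy.

A: Here the step comes to a 5.5 kcal/mol barrier in free energy (harmonic, 1 atm) above the reactant at its lowest located minimum at ωB97M-V/def2-TZVP//B3LYP-D3(BJ)/def2-SVP in the gas phase. As a shift, going from electronic energy to free energy (harmonic, 1 atm) at B3LYP-D3(BJ)/def2-SVP in the gas phase raises the barrier, counted from the reactant at its lowest located minimum, by 1.5 kcal/mol.

B: What about the treatment of low modes?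

A: That version gives a 4.9 kcal/mol barrier in free energy (low modes after Grimme, 1 atm) above the reactant at its lowest located minimum at ωB97M-V/def2-TZVP//B3LYP-D3(BJ)/def2-SVP in the gas phase. As a shift, going from electronic energy to free energy (low modes after Grimme, 1 atm) at B3LYP-D3(BJ)/def2-SVP in the gas phase moves the barrier, counted from the reactant at its lowest located minimum, by 0.9 kcal/mol, which counts as about the same.

B: And the standard state?

A: For the other standard state, the calculation has a 5.5 kcal/mol barrier in free energy (harmonic, 1 M) above the reactant at its lowest located minimum at ωB97M-V/def2-TZVP//B3LYP-D3(BJ)/def2-SVP in the gas phase and a 4.9 kcal/mol barrier in free energy (low modes after Grimme, 1 M) above the reactant at its lowest located minimum at ωB97M-V/def2-TZVP//B3LYP-D3(BJ)/def2-SVP in the gas phase.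

B: Now keep the structures and change the level. What comes out?

A: On the geometries optimised at B3LYP-D3(BJ)/def2-SVP, the saddle point's and those of the minima on both sides, the barrier in electronic energy above the reactant at its lowest located minimum in the gas phase comes to 4.5 kcal/mol at B3LYP-D3(BJ)/def2-SVP, 5.5 kcal/mol at M06-2X/6-311+G(d,p), 3.2 kcal/mol at PBE0-D3(BJ)/def2-TZVP, 4.5 kcal/mol at ωB97X-D/def2-SVP and 4.0 kcal/mol at ωB97M-V/def2-TZVP.

B: How does that look against the level of the geometries?

A: In the calculation, going from B3LYP-D3(BJ)/def2-SVP to PBE0-D3(BJ)/def2-TZVP//B3LYP-D3(BJ)/def2-SVP, in electronic energy in the gas phase, lowers the barrier, counted from the reactant at its lowest located minimum, by 1.3 kcal/mol. Alongside that, going from B3LYP-D3(BJ)/def2-SVP to ωB97X-D/def2-SVP//B3LYP-D3(BJ)/def2-SVP, in electronic energy in the gas phase, moves the barrier, counted from the reactant at its lowest located minimum, by 0.0 kcal/mol, which counts as about the same.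

B: Where does the step lead?

A: The path ends with a 0.7 kcal/mol reaction energy in electronic energy between the minima at the two ends of the path at B3LYP-D3(BJ)/def2-SVP in the gas phase.

B: The calculation also has a 1.4 kcal/mol reaction energy in electronic energy between the minima at the two ends of the path at ωB97M-V/def2-TZVP//B3LYP-D3(BJ)/def2-SVP in the gas phase.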